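In `C[C:3]([CH3:10])=[CH:1][CH-:2][N+:7]#[C:9]c1ccc(F)cc1>>C[C:3](=[CH2:10])/[CH:1]=[CH:2]\[N:7]=[CH:9]\c1ccc(F)cc1`, H10-C9 forms and H10-C10 breaks. As drawn, from left to right, this step is a [1,6] shift of hydrogen from a methyl group, cis to the dipole on the far carbon of the vinyl group, to the nitrile carbon of a C-vinyl nitrile ylide, giving a 2-azatriene. C3 bears two methyl groups in the reactant: C10 is the one that gives up H10, and the other stays a methyl group in the product. H10 ends on C9, the carbon that carries the fluorophenyl ring, and the ring itself is drawn alike on both sides. Between C10 and C9 the chain runs through C3, C1, C2 and N7. The reactant bears formal charges, minus on C2 and plus on N7, while the product bears none. The drawing therefore asks for changes along the chain as well: C10-C3 rises to a double bond, C1-C2 rises to a double bond, C3-C1 drops to a single bond, and N7-C9 drops from a triple to a double bond.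

Several questions are open. How long are the two bonds to H10 at the saddle point, how far has each come, and where does the saddle point lie between reactant and product? Does charge on the travelling hydrogen or on its new carbon change on the way? And how high is the climb?

The optimised saddle point has a single imaginary frequency of 1104i cm-1 and lengths of 1.43 Å for H10-C9 and 1.30 Å for H10-C10 at the transition state. For comparison, the calculation has an H10-C10 distance of 1.11 Å at the reactant end of the path and an H10-C9 distance of 1.10 Å at the product end of the path. The bond orders are of Wiberg's kind, in the IAO basis and the charges are IAO charges, at B3LYP-D3(BJ)/def2-SVP. The two bonds to H10 show an H10-C9 bond order of 0.39 at the transition state and an H10-C10 bond order of 0.54. How far has each of them come? H10-C9 has made 42% of its change in bond order, and H10-C10 has made 43% of its change in bond order. Has one of them moved ahead of the other? At the transition state, H10-C10 and H10-C9 are about equally far along. Along the chain, the same structure has a C10-C3 bond order of 1.24 at the transition state, a C1-C2 bond order of 1.30 and a C3-C1 bond order of 1.52. The path has a single stage, and this is a central transition state.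

Now the charges. The travelling hydrogen has a charge of 0.14 e on H10 at the reactant end of the path and a charge of 0.13 e on H10 at the transition state. C9, the carbon that receives H10, has a charge of -0.08 e on C9 at the reactant end of the path and a charge of 0.00 e on C9 at the transition state.

That leaves the energies. The setting, unless another is named: free energy (low modes after Grimme, 1 M), ωB97M-V/def2-TZVP//B3LYP-D3(BJ)/def2-SVP, the gas phase, with a barrier measured from the reactant at its lowest located minimum. The climb to the saddle point comes out as a 14.5 kcal/mol barrier in free energy (low modes after Grimme, 1 M) above the reactant at its lowest located minimum at ωB97M-V/def2-TZVP//B3LYP-D3(BJ)/def2-SVP in the gas phase. The step ends with a reaction energy of -25.1 kcal/mol in free energy (low modes after Grimme, 1 M) between the reactant and the product, each at its lowest located minimum at ωB97M-V/def2-TZVP//B3LYP-D3(BJ)/def2-SVP in the gas phase.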